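I start with what the forecaster could see. It had the drawn structures, the list of changing bonds, the level and the medium. It had no number from the calculation. I put myself in that seat.

The reactant is `C=[CH:1][N:8](C)[C:2](C)=O`. C1 carries H1 and is bonded to N8. N8 carries a methyl group and the acyl carbon C2. The products are `C=[C:1]=[N:8]C` and `C[CH:2]=O`. I read the changes off the drawing. C1-H1 breaks. N8-C2 breaks. C2-H1 forms. N8-C1 rises to a double bond. The reacting atoms are C1, N8, C2 and H1, a ring of four atoms.

Now the forecaster's reasoning. The forecaster reasoned that a hydrogen passing between two carbons bridged by nitrogen would have acute angles and poor orbital overlap. It thought that the cyclic array of four electrons would give the reorganisation no help. The forecaster argued that the stabilisation of the amide would have to be given up on the way. The forecaster judged that the products would lie above the reactant. The forecaster concluded that both factors should make the climb a hard one. The forecaster inferred that a step of this kind should have a saddle point that looks like the products. It expected C1-H1 to be stretched there, and it expected N8-C2 to be pulled out toward cleavage. The forecaster pictured a late transition state.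

Now I go to the calculation, geometry before energy. I take the hydrogen's old bond. The optimised reactant has a C1-H1 distance of 1.09 Å at the reactant end of the path, and at the saddle point I find a C1-H1 distance of 1.41 Å at the transition state. The forecast of 1.40 Å for C1-H1 was 0.01 Å too short, which counts as a hit.

Next, the amide bond. It starts from an N8-C2 distance of 1.40 Å at the reactant end of the path, and the saddle point shows an N8-C2 distance of 1.95 Å at the transition state. On this bond, the forecast of 1.95 Å for N8-C2 was exactly right, which counts as a hit.

The new bond to hydrogen is left. Here C2-H1 at the transition state, 1.35 Å, is shorter than C1-H1, 1.41 Å.

Now the height. A convention comes with it: barriers are counted from the minimum at the reactant end of the path; unless something else is named they are given in electronic energy, in the gas phase, at ωB97M-V/def2-TZVP//B3LYP-D3(BJ)/def2-SVP. The climb comes out as a barrier of 96.6 kcal/mol in electronic energy above the minimum at the reactant end of the path at ωB97M-V/def2-TZVP//B3LYP-D3(BJ)/def2-SVP in the gas phase. The blind forecast of 72.0 kcal/mol for the barrier in electronic energy above the minimum at the reactant end of the path at ωB97M-V/def2-TZVP//B3LYP-D3(BJ)/def2-SVP in the gas phase was 24.6 kcal/mol too low.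

What remains is where the saddle point sits along the path. I need bond orders for that, and the bond orders are of Wiberg's kind, in the IAO basis and the charges are IAO charges, at B3LYP-D3(BJ)/def2-SVP. In the computed structure C2-H1 has covered 51% of the way to its product bond order at the transition state. Also C1-H1 has covered 61% of the way to its product bond order, and N8-C2 has covered 66% of the way to its product bond order. Over the set, the three forming and breaking bonds have made 59% of their change in bond order on average. As to the position, the blind forecast that the transition state would be late does not hold: this is a central transition state.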